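On the board we have `C/[N+:4]([CH2-:2])=[CH:6]/C#N.C/[CH:7]=[CH:3]/[N+](=O)[O-]>>C[N:4]1[CH2:2][C@@H:7](C)[C@H:3]([N+](=O)[O-])[C@H:6]1C#N`. Of the two new carbon-carbon bonds, the one from the ylide's methylene carbon to the methyl-bearing alkene carbon and the one from the cyano-bearing carbon to the nitro-bearing carbon, which has come furthest at the transition state?

As drawn, a three-atom carbon-nitrogen-carbon unit with an N-methyl group meets a nitroalkene, and a five-membered pyrrolidine ring closes: C6-C3 forms and C2-C7 forms. Partner A is `[CH2-:2]/[N+:4](C)=[CH:6]\C#N`, which bears C2, N4 and C6, and partner B is `C/[CH:7]=[CH:3]/[N+](=O)[O-]`, which bears C3 and C7. We keep in view that at the reactant end of the path the two partners lie side by side in one complex.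

Bond by bond, the Wiberg order (IAO basis, at B3LYP-D3(BJ)/def2-SVP) at the reactant end of the path, then at the transition state, then at the product end: C6-C3 0.00, 0.16, 0.94; C2-C7 0.01, 0.35, 0.97; C3-C7 1.81, 1.52, 0.97; C2-N4 1.53, 1.34, 1.00. As drawn, N4-C6 also changes, from a double to a single bond.

C2 is the unsubstituted methylene end of partner A and C7 is the alkene carbon of partner B that bears the methyl group; of the bonds that form or break, C2-C7, which forms, has come furthest at the transition state, 35% of its change in bond order, and C6-C3, which forms, least, 16%. In the mode that belongs to the single imaginary frequency of 283i cm-1 at the transition state, C2-C7 has the largest share of the stretching of the two forming bonds: 79%.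

Atom by atom, the IAO charge, at B3LYP-D3(BJ)/def2-SVP, in e at the reactant end of the path, the transition state, the product end: C6 -0.29, -0.16, -0.04; N4 0.08, 0.03, -0.24; C2 -0.25, -0.23, -0.14; C3 -0.13, -0.14, -0.06; C7 -0.04, -0.11, -0.10.

C6 is the carbon of partner A that holds the cyano group, next to the methylated nitrogen N4, and the largest shift toward positive charge among the labelled atoms on the way to the transition state is C6's: 0.13 e. With the nitro group sitting on the other molecule, at C3, we read that partner A as a whole bears a net charge of +0.19 e at the transition state: it has given up that much negative charge to the other partner. Most of the shift in charge on the labelled atoms comes after the transition state.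

For this endo approach of the nitroalkene to the cyano-substituted ylide, the calculation gives a -3.8 kcal/mol barrier in electronic energy above the separated molecules at ωB97M-V/def2-TZVP//B3LYP-D3(BJ)/def2-SVP in the gas phase.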